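Stay with me at the reactant end of the path, where every bond stands as drawn: `CCOC1=[CH:2][C@@H:6]2[N:5]=[N:10][C@@:4]1(C)[N:7]=[N:3]2>>CCOc1[c:4](C)[n:10][n:5][cH:6][cH:2]1.[N:3]#[N:7]`. As drawn, from left to right, this step is a retro-Diels-Alder loss of dinitrogen from the bicyclic adduct of an azine and an alkyne.

Take the left side first and read it atom by atom. What holds the cage together? You have two bridgehead atoms, C4 and C6. C4 carries the methyl group, and C6 carries a hydrogen. Three bridges of two atoms each join them. One is N5 and N10, double-bonded to each other. One is N7 and N3, also double-bonded to each other. The third is C2 and the carbon that bears the ethoxy group, and these two share a double bond as well. Any two bridges, with C4 and C6, make a six-membered ring, and you can count three such rings.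

Now the right side. What is left of the cage? You see one six-membered ring, made of C4, N10, N5, C6, C2 and the ethoxy carbon. Beside it stands a separate molecule made of N3 and N7, with a triple bond between them. The methyl group is still on C4, and the ethoxy group is still on its carbon. Which bonds must go, then? Two of them: C4-N7 and N3-C6. As drawn, no new bond forms between atoms that were apart.

Two conventions before you meet any numbers. Barriers are counted from the minimum at the reactant end of the path; unless something else is named they are given in electronic energy, in the gas phase, at B3LYP-D3(BJ)/def2-SVP. Also, by bond order is meant the Wiberg bond order in the IAO basis.

Put your eye on C4-N7 and N3-C6: 2% into the stretch of the path in which the bonds change, the electronic energy at B3LYP-D3(BJ)/def2-SVP in the gas phase stands at 0.3 kcal/mol above the minimum at the reactant end of the path; C4-N7 is 1.58 Å long (bond order 0.84), N3-C6 is 1.57 Å long (0.85).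

How high is the climb? For this step you get a barrier of 1.0 kcal/mol in electronic energy above the minimum at the reactant end of the path at B3LYP-D3(BJ)/def2-SVP in the gas phase. Right beside it stands a barrier of 2.0 kcal/mol in electronic energy above the minimum at the reactant end of the path at ωB97M-V/def2-TZVP//B3LYP-D3(BJ)/def2-SVP in the gas phase.

Where does the transition state lie? The transition state lies at 13% of the stretch of the path in which the bonds change. How far have the two breaking bonds gone at that point? The two breaking bonds have made 21% of their change in bond order at the transition state, on average: by that measure (under 40% early, over 60% late) it is early; where it lies on the way, in per cent of the stretch, is another measure. Does one of them go ahead of the other? At the transition state, N3-C6 and C4-N7 are about equally far along. And over the whole path, do they change one after the other or together? Along the path N3-C6 and C4-N7 change together. Along the path the bonds change in one stage.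

Turn once again to C4-N7 and N3-C6: 52% into the stretch of the path in which the bonds change, the electronic energy at B3LYP-D3(BJ)/def2-SVP in the gas phase stands at 16.1 kcal/mol below the minimum at the reactant end of the path; C4-N7 is 2.01 Å long (bond order 0.26), N3-C6 is 2.04 Å long (0.24).

Note that the point at 52% of that stretch is not the path's end: its energy stands 49.1 kcal/mol above the minimum at the product end of the path. The calculation gives a -65.2 kcal/mol reaction energy in electronic energy between the minima at the two ends of the path at B3LYP-D3(BJ)/def2-SVP in the gas phase.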